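How high is the barrier of this step, and what does its transition state look like?

Good question, and let us begin with what the forecaster could see and what it could not. It had the structures, the bonds that change, the level and the medium. It had no number of the calculation, so no energy and no distance were open to it. The reaction in front of it was `C=C[CH2:6][CH2:9][O:4][C:8](C(F)(F)F)=[O:3]>>C=C[CH:6]=[CH2:9].FC(F)(F)[C:8](=[O:4])[OH:3]`. The step drawn here, read from left to right, is an ester pyrolysis (syn elimination of an acid from a carboxylic or carbonic ester).

Read the reactant with me, label by label. C6 carries H6 and a carbon-carbon double bond, and it is joined to C9. C9 is bonded to O4, O4 is bonded to C8, and C8 holds the trifluoromethyl group and the carbonyl oxygen O3. On the product side stand the diene `C=C[CH:6]=[CH2:9]` and the acid `[O:4]=[C:8]([OH:3])C(F)(F)F`. So H6-O3 forms, while H6-C6 and C9-O4 break. C6-C9 rises to a double bond, O4-C8 rises to a double bond, and C8-O3 drops to a single bond. At the transition state H6, C6, C9, O4, C8 and O3 form a ring of six atoms.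

Now follow the reasoning that started from those structures. The forecaster reasoned that the trifluoromethyl group would stabilise the negative charge developing on the departing oxygens. It reasoned that the double bond next to C6 would conjugate with the forming double bond and that the character developing at the reacting carbons would be delocalised. The forecaster concluded that both features should push the barrier down. The forecaster expected C9-O4 to be strongly stretched at the transition state, since the leaving group should be a good one. It expected H6-C6 to be only moderately extended. The forecaster judged that with breaking bonds elongated and new bonds incomplete the transition state would be central.

Those are the items to check, and we can now take them in turn. Start with the height of the climb, which needs a convention. The level is ωB97M-V/def2-TZVP//B3LYP-D3(BJ)/def2-SVP in the gas phase and the energies are given in electronic energy, unless something else is named; a barrier is counted from the minimum at the reactant end of the path. The calculation finds a 48.6 kcal/mol barrier in electronic energy above the minimum at the reactant end of the path at ωB97M-V/def2-TZVP//B3LYP-D3(BJ)/def2-SVP in the gas phase. The blind forecast of 38.0 kcal/mol for the barrier in electronic energy above the minimum at the reactant end of the path at ωB97M-V/def2-TZVP//B3LYP-D3(BJ)/def2-SVP in the gas phase came out 10.6 kcal/mol too low. The same path also carries an 8.2 kcal/mol reaction energy in electronic energy between the minima at the two ends of the path at ωB97M-V/def2-TZVP//B3LYP-D3(BJ)/def2-SVP in the gas phase.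

Turn now to the geometry, and take the breaking bonds one at a time. The optimised structure has H6-C6 at 1.30 Å at the transition state, set against H6-C6 at 1.10 Å at the reactant end of the path. The blind forecast of 1.32 Å for H6-C6 at the transition state came out 0.02 Å too long, which counts as a hit. Next comes the other breaking bond, with C9-O4 at 1.44 Å at the reactant end of the path and C9-O4 at 1.99 Å at the transition state. The forecast of 2.05 Å for C9-O4 came out 0.06 Å too long, which counts as a hit. The forming bond appears with H6-O3 at 1.34 Å, and it ends with H6-O3 at 0.99 Å at the product end of the path. The saddle point also has an angle H6-C6-C9-O4 of 3° at the transition state, measured about C6-C9.

Lengths are one way to describe a bond, and bond orders are another. By bond order is meant the Wiberg bond order in the IAO basis, by charge the IAO charge, at B3LYP-D3(BJ)/def2-SVP. What happens along the path? Along the path the bonds change in one stage. At the saddle point the bonds that form or break show an H6-O3 bond order of 0.33 at the transition state, an H6-C6 bond order of 0.47 and a C9-O4 bond order of 0.37. The bond order of C9-O4 at the transition state, 0.37, is smaller than that of H6-C6, 0.47. Around the ring stand also a C6-C9 bond order of 1.32 at the transition state, an O4-C8 bond order of 1.48 and a C8-O3 bond order of 1.47.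

How far has each bond come? For the forming bond, H6-O3 has made 43% of its change in bond order. Of the breaking bonds, H6-C6 has made 51% of its change in bond order, and C9-O4 has made 59% of its change in bond order. On average the three forming and breaking bonds stand at 51% of their change in bond order. And the look of the transition state? The blind forecast that the transition state would be central holds: the transition state is central.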